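`C[SiH:3](C)[CH2:4]/[CH:6]=[CH:1]/C(F)(F)F>>C[SiH:3](C)[C@H:1](C(F)(F)F)[CH:6]=[CH2:4]`

`CC(C)C/[CH:1]=[CH:6]/[CH2:4][SiH:3](C)C>>CC(C)C[C@H:1]([CH:6]=[CH2:4])[SiH:3](C)C`

The two reactions shown share their class: either one, taken from left to right as drawn, is a 1,3-silyl shift of an allylsilane.

One change separates the two structures: the group on C1, a trifluoromethyl group in the trifluoromethyl member and an isobutyl group in the isobutyl member. Left-hand side, both members: an allylsilane, with Si3 carrying two methyl groups and a hydrogen and bonded to the methylene carbon C4. C4 is bonded to C6, and C6 is double-bonded to C1, the other end of the three-carbon chain. Right-hand side, both members: Si3 sits on C1, and C6 and C4 make up a terminal alkene with C4 as its methylene end. Bond bookkeeping, the same for both: Si3-C1 forms and Si3-C4 breaks; C4-C6 rises to a double bond and C6-C1 drops to a single bond. Now the changed group. It sits directly on C1 on both sides, and C1 is an atom whose bonds change. On the left-hand side it stands at the alkene end, with C6 as neighbour; on the right-hand side it shares C1 with Si3. Note to self: the atom bonded to C1 is the carbon with three fluorines in the trifluoromethyl member and the group's methylene carbon in the isobutyl member.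

One definition serves both members: right-hand side less left-hand side, taken between the reactant and the product, each at its lowest located minimum; a difference of 1.0 kcal/mol or less is too close to call; above that, the lower reaction energy is the more negative or less positive one; the reaction energies compared are electronic ones, from the single level B3LYP-D3(BJ)/def2-SVP; structures are not part of the comparison: reactants and products are the gas-phase ones in both media.

The trifluoromethyl member's reaction energy in the gas phase amounts to 0.6 kcal/mol, the isobutyl member's to 3.2 kcal/mol, so that the trifluoromethyl member lies 2.6 kcal/mol lower.

In a conductor-like polarizable continuum model of toluene the reaction energy of the trifluoromethyl member is 0.7 kcal/mol and that of the isobutyl member 3.2 kcal/mol: a difference of 2.5 kcal/mol, and the trifluoromethyl member lies lower.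

On paper, the isobutyl member's reaction forwards and the trifluoromethyl member's backwards add up to an exchange, whose energy is the isobutyl member's reaction energy less the trifluoromethyl member's.

On going from the gas phase to the conductor-like model of toluene the reaction energy of the trifluoromethyl member shifts by +0.1 kcal/mol, the one of the isobutyl member by 0.0 kcal/mol; the difference was +2.6 kcal/mol and becomes +2.5 kcal/mol: a change of 0.1 kcal/mol.

The count for this class covers 241 pairs built from 183 reactions: one reaction energy shifts by 0.1 kcal/mol and a pair's difference by 0.1 kcal/mol (median sizes); in eight pairs out of ten the difference changes by 0.3 kcal/mol at most; ranking is possible in the gas phase for 133 pairs: in the conductor-like model of toluene the ranking comes out the same in 127, opposite in none, too close to call in 6; this pair was itself counted.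

For a pair of the class that was not counted, carry the difference in the gas phase over unchanged; eight times out of ten the difference in the conductor-like model of toluene lies within 0.3 kcal/mol of that; of the 133 ranked pairs the ranking survives in 127; for a single reaction energy the median shift, 0.1 kcal/mol, is not above the 0.1 kcal/mol by which a difference changes; what is measured is the change of medium, not the error of the continuum model.

Carried over unchanged, this pair's difference would be off by 0.1 kcal/mol, within the 0.3 kcal/mol allowed; and the trifluoromethyl member keeps the lower reaction energy from the gas phase to the conductor-like model of toluene.

How often such an estimate holds was counted on some computed cases of the class; for further cases it may hold less often.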